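Start with the bonds in this reaction: `[CH:5]#[N+:6][CH2-:9].Fc1cccc([C:4]#[CH:2])c1>>Fc1cccc([C:4]2=[CH:2][CH:5]=[N:6][CH2:9]2)c1`. Two bonds have to be made, C5-C2 and C9-C4, and none is drawn as breaking. Now look at what each partner brings. In `[CH:5]#[N+:6][CH2-:9]` you have three heavy atoms in a row: C5 carries one hydrogen and a triple bond to N6, N6 carries the formal positive charge, and C9 is a methylene end with the formal negative charge. In `[CH:2]#[C:4]c1cccc(F)c1`, C2 is the terminal carbon with its hydrogen, and C4 is the alkyne carbon joined to the benzene ring, whose fluorine stands meta to it. As drawn, from left to right, this step is a 1,3-dipolar cycloaddition of a nitrile ylide to an alkyne. The two ends of the chain each meet a carbon of the alkyne: C5 goes to C2, and C9 goes to C4. The hydrogens on C2 and C5 stay where they are, and C9 keeps both of its own. Walk round the new ring in `Fc1cccc([C:4]2=[CH:2][CH:5]=[N:6][CH2:9]2)c1` and you meet C4, C2, C5, N6 and C9. That new ring counts five atoms. C2-C4 and C5-N6 are each drawn triple on the left and double on the right.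

You can say all this from the drawing alone, with no computer at hand. What the drawing leaves open needs the calculation. Two conventions come along with it. For what comes, unless something else is named, an energy here is an electronic energy at B3LYP-D3(BJ)/def2-SVP in the gas phase, and a barrier is counted from the complex of the two partners. Also, the bond orders are of Wiberg's kind, in the IAO basis.

Now walk with me from the reactant end toward the product end. Where does the transition state lie? The transition state comes at 24% of the stretch of the path in which the bonds change. Put your eye on C5-C2 and C9-C4: 24% into the stretch of the path in which the bonds change, the electronic energy at B3LYP-D3(BJ)/def2-SVP in the gas phase stands at 9.1 kcal/mol above the complex of the two partners; C5-C2 is 2.32 Å long (bond order 0.26), C9-C4 is 2.58 Å long (0.17).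

How high is the climb? The calculation gives a 9.1 kcal/mol barrier in electronic energy above the complex of the two partners at B3LYP-D3(BJ)/def2-SVP in the gas phase. Beside it stands an 11.3 kcal/mol barrier in electronic energy above the complex of the two partners at ωB97M-V/def2-TZVP//B3LYP-D3(BJ)/def2-SVP in the gas phase.

How far have the two forming bonds come at the transition state? The two forming bonds have made 19% of their change in bond order at the transition state, on average: by that measure (under 40% early, over 60% late) it is early; where it lies on the way, in per cent of the stretch, is another measure.

Take C5-C2 and C9-C4 once more: 97% into the stretch of the path in which the bonds change, the electronic energy at B3LYP-D3(BJ)/def2-SVP in the gas phase stands at 73.6 kcal/mol below the complex of the two partners; C5-C2 is 1.51 Å long (bond order 1.08), C9-C4 is 1.66 Å long (0.93).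

Note that the point at 97% of that stretch is not the path's end: its energy stands 16.4 kcal/mol above the minimum at the product end of the path. The step as drawn has a reaction energy of -90.0 kcal/mol in electronic energy between the minima at the two ends of the path at B3LYP-D3(BJ)/def2-SVP in the gas phase.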